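Which bonds have to be made and broken in `CO[B:9](OC)[CH2:1]/[CH:4]=[CH:3]/c1ccccn1>>CO[B:9](OC)[C@H:3](c1ccccn1)[CH:4]=[CH2:1]`, and how high is the barrier of that change?

The bond B9-C3 has to form, and the bond B9-C1 has to break. As drawn, from left to right, this step is a 1,3-borotropic shift of an allylboron compound.

Start with the reactant, `CO[B:9]([CH2:1]/[CH:4]=[CH:3]/c1ccccn1)OC`. Boron B9 carries two methoxy groups, each joined to it through oxygen, and its third bond goes to C1, a methylene carbon. C1 is attached to C4, a carbon with one hydrogen, and C4 is joined by a double bond to C3. C3 also has one hydrogen, and its remaining bond goes to a pyridine ring, at the ring carbon next to the ring nitrogen. The double bond is drawn trans, with C1 and the pyridine ring across it from each other. The three carbons C1, C4 and C3 make up an allyl unit, and in the reactant boron stands on its C1 end.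

In this step the boron group passes from C1 to C3 of that unit. C1-C4 rises to a double bond, and C4-C3 drops to a single bond. The two methoxy groups and the pyridine ring keep all their bonds.

The product is `[CH2:1]=[CH:4][C@H:3]([B:9](OC)OC)c1ccccn1`. New in it are the bond B9-C3 and the double bond C1-C4. C3 now bears boron, the pyridine ring, C4 and one hydrogen, four different groups, so it is a stereocentre, drawn here as one enantiomer. C1 is now the methylene end of a vinyl group.

Geometries from B3LYP-D3(BJ)/def2-SVP; on them electronic energies in the gas phase, barriers from the reactant at its lowest located minimum. 37.4 kcal/mol at M06-2X/def2-TZVP, 39.1 kcal/mol at ωB97M-V/def2-TZVP: this step's barrier moves by +1.7 kcal/mol between the two. Over 47 steps of the class, computed alike, that change has a median of +1.5 kcal/mol; its middle eight tenths run from +1.2 kcal/mol to +1.7 kcal/mol: this step lies at the upper edge of that span. In eight of ten or more of these steps the class's median, added to the barrier at M06-2X/def2-TZVP, gave the barrier at ωB97M-V/def2-TZVP to within 0.3 kcal/mol: on a next step of the class computed alike allow for that much. Tried on this step: 38.9 kcal/mol expected, 39.1 kcal/mol found at ωB97M-V/def2-TZVP: off by 0.2 kcal/mol, inside the allowance.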